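How far along its path does the saddle point of `CC[C:2]#[N+:3][S-:4].CC/[CH:5]=[CH:8]/C=O>>CC[C:2]1=[N:3][S:4][C@@H:5](CC)[C@@H:8]1C=O` lie, and does this step go with its class?

Let us begin with the bonds. Two bonds form: C2-C8 and S4-C5. C2-N3 drops to a double bond and C8-C5 drops to a single bond. Both of these stay in place as bonds between the same atoms.

The step drawn here, read from left to right, is a 1,3-dipolar cycloaddition of a nitrile sulfide to an alkene.

Take the two molecules in turn. In the nitrile sulfide, C2, N3 and S4 stand in a row. C2 is joined to N3 by a triple bond and carries an ethyl group. N3 bears a formal positive charge and has S4 as its other neighbour. S4 bears a formal negative charge and has no other neighbour. C2 and S4 are the two ends of that row, and these are the atoms that take up the new bonds.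

The alkene has C5 and C8 joined by a double bond. Each of them carries one hydrogen. C5 carries an ethyl group as well. C8 carries an aldehyde group, so the carbonyl carbon is the direct neighbour of C8 and the carbon-oxygen double bond stands next to the reacting double bond.

Now pair the ends. C2 goes to C8, so the carbon with the ethyl group of the nitrile sulfide meets the alkene carbon with the aldehyde group. S4 goes to C5, so the sulfur meets the alkene carbon with the ethyl group of the alkene.

Walk round the product and you meet C2, N3, S4, C5, C8 and then C2 again, so a ring of five atoms closes. In that ring C2 keeps its ethyl group and is double-bonded to N3, and N3 is singly bonded to S4. C5 keeps its ethyl group and its hydrogen, and C8 keeps its aldehyde group and its hydrogen. The formal charges of the nitrile sulfide are gone from the drawn product, which carries none. The two ethyl groups and the aldehyde group take part in no bond change: they stand on the reacting atoms and come through as drawn.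

A bond's progress is the share made of its change in Wiberg bond order from end to end of the path; the energies, electronic, in the gas phase, at B3LYP-D3(BJ)/def2-SVP, count from the complex of the two partners. This step's barrier is 10.7 kcal/mol and its reaction energy -27.3 kcal/mol. At the saddle point C2-C8 measures 2.28 Å (bond order 0.25) and S4-C5 measures 2.55 Å (bond order 0.36). There the two forming bonds have come 32% of their way on the mean; in its class, 410 steps computed alike, the median is 27% and eight of ten lie between 22% and 32%: this step lies at the upper edge of that span, within a point of its end. Halved at the median of their reaction energies, -33.6 kcal/mol, these steps show a median of 26% at the saddle points of the more downhill half and of 29% in the other half: in this class the bonds have come less far at the saddle points of the more downhill steps; this step is of the less downhill half. The 87 classes computed alike, cut in three by their median reaction energies: in the most downhill third (-107.9 kcal/mol to -31.5 kcal/mol) the classes' saddle points lie at a median of 27%, in the middle third at 39%, in the third at the uphill end (-9.5 kcal/mol to +39.7 kcal/mol) at 51%; this step's class, at -33.6 kcal/mol, is of the first third; for related steps textbooks know this direction, the more downhill the earlier the saddle point, as the Hammond postulate. On a next step of this step's class allow for 5 points to either side of the class's median: eight of ten or more of its steps lie within that; less far the more downhill that next step is. On the same geometries the more reliable ωB97M-V/def2-TZVP gives this step a reaction energy of -36.7 kcal/mol. At ωB97M-V/def2-TZVP the median reaction energy for this step's class would be about -44 kcal/mol in place of -33.6 kcal/mol.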